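`COc1cccc([C:1]#[C:4][CH2:7][N+:5](C)(C)[O-:8])c1`

When the ring on C1 of this rearrangement is exchanged, what happens to the barrier, and which other quantity changes along with it?

The case is best read from one drawn reaction, that of the 3-methoxyphenyl member: `COc1cccc([C:1]#[C:4][CH2:7][N+:5](C)(C)[O-:8])c1>>COc1cccc([C:1](=[C:4]=[CH2:7])[O:8][N:5](C)C)c1`. Its reactant, `COc1cccc([C:1]#[C:4][CH2:7][N+:5](C)(C)[O-:8])c1`, is a chain in which the nitrogen N5 bears two methyl groups, the oxygen O8 and the methylene carbon C7. N5 carries the formal positive charge and O8 the formal negative one. C7 is bonded to C4, C4 is joined to C1 by a triple bond, and C1 is bonded to the ring. In the product, `[CH2:7]=[C:4]=[C:1]([O:8][N:5](C)C)c1cccc(OC)c1`, the formal charges are gone. O8 is now bonded to C1 and still bonded to N5, and the chain of C1, C4 and C7 holds two cumulated double bonds. As drawn, C1-O8 forms and C7-N5 breaks in the same step. C1-C4 is drawn triple in the reactant and double in the product, and C4-C7 rises to a double bond. The oxygen thus travels along the chain with its nitrogen, from a position on C7's neighbour to a bond with the alkyne carbon that carries the ring.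

These reacting atoms bear the same labels in all four members, and the members differ in one place alone, the group on C1. Beside the reactant above stand `Cc1ccc([C:1]#[C:4][CH2:7][N+:5](C)(C)[O-:8])cc1`, the 4-methylphenyl member, `C[N+:5](C)([O-:8])[CH2:7][C:4]#[C:1]c1ccccc1`, the phenyl member, and `C[N+:5](C)([O-:8])[CH2:7][C:4]#[C:1]c1ccc(C#N)cc1`, the 4-cyanophenyl member. In the phenyl member the ring bears nothing further. In the 4-methylphenyl and 4-cyanophenyl members, a methyl group and a cyano group stand on the ring carbon opposite the one bonded to C1, and these two form a pair by place. In the 3-methoxyphenyl member, the methoxy group stands two ring bonds away from that carbon. Each of the three added groups lies outside the reacting atoms and reaches them only through the ring, at C1, the atom that takes up O8.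

How high, then, is the climb to the transition state in each member? For the energies that answer this, energies are given in electronic energy at ωB97M-V/def2-TZVP//B3LYP-D3(BJ)/def2-SVP in the gas phase, unless something else is named, and a barrier is counted from the reactant at its lowest located minimum. In rising order of the barrier in electronic energy above the reactant at its lowest located minimum at ωB97M-V/def2-TZVP//B3LYP-D3(BJ)/def2-SVP in the gas phase: the 4-cyanophenyl member, 20.0 kcal/mol; the 3-methoxyphenyl member, 22.8 kcal/mol, and the phenyl member, 23.1 kcal/mol, and the 4-methylphenyl member, 23.5 kcal/mol, about the same. The series as a whole spans a range of 3.5 kcal/mol between the lowest and the highest value of the barrier in electronic energy above the reactant at its lowest located minimum at ωB97M-V/def2-TZVP//B3LYP-D3(BJ)/def2-SVP in the gas phase in the series.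

Which other quantity changes from member to member along with the barrier? One candidate is the energy of the whole reaction, from the charged reactant to the neutral product. In rising order of the reaction energy in electronic energy between the reactant and the product, each at its lowest located minimum at ωB97M-V/def2-TZVP//B3LYP-D3(BJ)/def2-SVP in the gas phase: the 4-cyanophenyl member, -14.9 kcal/mol; the 3-methoxyphenyl member, -12.9 kcal/mol, and the phenyl member, -12.8 kcal/mol, and the 4-methylphenyl member, -12.5 kcal/mol, about the same.

A second candidate lies at the transition state itself. How far have the two drawn bonds come there, and do they change at one pace? The bond orders are of Wiberg's kind, in the IAO basis, at B3LYP-D3(BJ)/def2-SVP. The transition state is early in all four members. The ring with the methoxy group gives the opening pair of figures: C1-O8 has covered 27% of the way to its product bond order at the transition state of the 3-methoxyphenyl member, and C7-N5 has covered 52% of the way to its product bond order. Put as a comparison of the two bonds, at the transition state of the 3-methoxyphenyl member, C7-N5 is further along than C1-O8. The ring with the methyl group comes next: C1-O8 has covered 26% of the way to its product bond order at the transition state of the 4-methylphenyl member, and C7-N5 has covered 51% of the way to its product bond order. Here too the calculation has a plain statement on the pair: at the transition state of the 4-methylphenyl member, C1-O8 is less advanced than C7-N5. For the unsubstituted ring, C1-O8 has covered 26% of the way to its product bond order at the transition state of the phenyl member, and C7-N5 has covered 50% of the way to its product bond order. In the same structure, C7-N5 is further along than C1-O8 at the transition state of the phenyl member. The ring with the cyano group completes the set: C1-O8 has covered 25% of the way to its product bond order at the transition state of the 4-cyanophenyl member, and C7-N5 has covered 46% of the way to its product bond order.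

Each pair of bonds can also be read as a single figure per member. In the calculation, the two forming and breaking bonds have made 39% of their change in bond order on average at the transition state of the 3-methoxyphenyl member, and the two forming and breaking bonds have made 39% of their change in bond order on average at the transition state of the 4-methylphenyl member. The remaining two rings give the counterparts: the two forming and breaking bonds have made 38% of their change in bond order on average at the transition state of the phenyl member, and the two forming and breaking bonds have made 35% of their change in bond order on average at the transition state of the 4-cyanophenyl member.

What of the geometry of the new contact between the alkyne carbon and the oxygen? The optimised structures show a C1-O8 distance of 2.14 Å at the transition state of the 3-methoxyphenyl member and a C1-O8 distance of 2.16 Å at the transition state of the 4-methylphenyl member. The other two rings give a C1-O8 distance of 2.16 Å at the transition state of the phenyl member and a C1-O8 distance of 2.17 Å at the transition state of the 4-cyanophenyl member.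

How evenly do the forming and the breaking bond share the change in each member? For the two rings with the methoxy and the methyl group, the calculation has a synchronicity of 0.69 at the transition state of the 3-methoxyphenyl member and a synchronicity of 0.67 at the transition state of the 4-methylphenyl member. For the remaining two rings it has a synchronicity of 0.68 at the transition state of the phenyl member and a synchronicity of 0.70 at the transition state of the 4-cyanophenyl member.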